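`CC[C@@]1(C(=O)OC)C[C@@:6]2(C)[N:1]=[N:3][C@@H:5]1[N:4]=[N:8]2>>CC[C@@]1(C(=O)OC)C[C:6](C)=[N:1][N:3]=[CH:5]1.[N:4]#[N:8]`

`COC(=O)[C@@]1(CO)C[C@:6]2(C)[N:1]=[N:3][C@H:5]1[N:4]=[N:8]2>>COC(=O)[C@@]1(CO)C[C:6](C)=[N:1][N:3]=[CH:5]1.[N:4]#[N:8]`

Taken from left to right as drawn, each of the two reactions is a retro-Diels-Alder loss of dinitrogen from the bridged adduct of an azine and an alkene or allene.

One group separates the two structures: the ethyl member carries an ethyl group at the spot where the hydroxymethyl member carries a hydroxymethyl group. On the left-hand side of each reaction stands a single bridged bicycle with four ring nitrogens. Its bridgeheads are C6, which bears a methyl group, and C5, which bears a hydrogen. Three bridges of two atoms join them: the pair N1 and N3, the pair N4 and N8, and a pair of carbons, namely a methylene on C6 and a quaternary carbon on C5. On the right-hand side stand two molecules: a six-membered ring with two adjacent nitrogens, and dinitrogen. The left-hand side has the bonds C6-N8 and N4-C5, and the right-hand side has neither. N4 and N8 leave as dinitrogen, so N8-N4 is double on the left and triple on the right. C6-N1 and C5-N3 are single on the left and double on the right, while N3-N1 is double on the left and single on the right. The changed group is attached to the quaternary carbon, which also carries the methyl ester. That carbon is bonded to C5, so the group is one atom removed from C5 on both sides of the arrow. Toward C6, the methylene stands between that carbon and C6.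

The reaction energies compared are electronic ones, for the gas phase; which member has the lower, that is the more negative, reaction energy is said only for differences above 1.0 kcal/mol; the same structures, those optimised at B3LYP-D3(BJ)/def2-SVP, are used at both levels; a reaction energy is, for both members, the difference between the separate, relaxed molecules of the two sides, left-hand side subtracted from right-hand side.

The ethyl member has a reaction energy of -38.4 kcal/mol at B3LYP/def2-SVP, the hydroxymethyl member one of -39.5 kcal/mol; the difference comes to 1.1 kcal/mol, and the lower value belongs to the hydroxymethyl member.

The reaction energies at B3LYP-D3(BJ)/def2-SVP are -32.9 kcal/mol (the ethyl member) and -33.6 kcal/mol (the hydroxymethyl member): a difference of 0.7 kcal/mol, too close to call.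

The difference, the hydroxymethyl member's reaction energy less the ethyl member's, is itself a reaction energy: that of a formal exchange, the hydroxymethyl member's reaction run forwards and the ethyl member's run backwards.

On going from B3LYP/def2-SVP to B3LYP-D3(BJ)/def2-SVP the reaction energy of the ethyl member shifts by +5.5 kcal/mol, the one of the hydroxymethyl member by +5.9 kcal/mol: the difference goes from -1.1 kcal/mol to -0.7 kcal/mol, a change of 0.4 kcal/mol.

For this class the count runs over 416 pairs, which draw on 385 reactions: one reaction energy shifts by 5.3 kcal/mol and a pair's difference by 0.3 kcal/mol (median sizes); in eight pairs out of ten the difference changes by 0.6 kcal/mol at most; of 199 pairs with a lower member at B3LYP/def2-SVP, that member is still the lower at B3LYP-D3(BJ)/def2-SVP in 170, the other one in none, and the call is too close in 29; the pairs counted for the class include this pair.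

For one more pair from the class, the difference at B3LYP/def2-SVP serves as the estimate at B3LYP-D3(BJ)/def2-SVP, to within 0.6 kcal/mol eight times out of ten; the lower member stays the lower in 170 of 199 pairs that can be ranked; for a single reaction energy the median shift is 5.3 kcal/mol: at least twice a difference's 0.3 kcal/mol; the counts compare one setting with the other and give no verdict on either level.

This pair: a change of 0.4 kcal/mol in the difference, within the 0.6 kcal/mol that covers eight pairs in ten; the hydroxymethyl member lies lower at B3LYP/def2-SVP, while at B3LYP-D3(BJ)/def2-SVP no lower member can be named.

How often such an estimate holds was counted on some computed cases of the class; for further cases it may hold less often.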